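`C[CH:6]([N:2]=[O:5])[C:3](N)=O`

The bond C3-N2 has to be made and the bond C6-C3 has to be broken in `C[CH:6]([N:2]=[O:5])[C:3](N)=O>>C/[CH:6]=[N+:2](/[O-:5])[C:3](N)=O`: what happens at these atoms, and what barrier belongs to the step? The class of this step gathers steps that start from one molecule, drawn from a public data set and recomputed alike, in each of which, as here, a carbon-nitrogen bond forms, a carbon-carbon bond breaks, a carbon-nitrogen single bond becomes a double bond and a nitrogen-oxygen double bond becomes a single bond. In the steps of one class the same bonds change and the same ones share an atom; the members have at most 9 non-hydrogen atoms. The reactant is an open chain with no ring, and its carbon C6 bears four partners: a methyl group, a hydrogen, the nitroso nitrogen N2 and the amide carbon C3. N2 is joined to C6 by a single bond and to O5 by a double bond, and neither N2 nor O5 has a formal charge. C3 is the carbonyl carbon of a primary amide, with its oxygen and its amino group, and its remaining bond runs to C6. The amide carbon changes its place in this step: C6-C3 breaks and C3-N2 forms, which carries C3 from C6 to the neighbouring N2. At the saddle point, three of the four labelled atoms form a ring and the other labelled atom lies outside it. N2-O5 drops to a single bond and C6-N2 rises to a double bond. The product is a nitrone: C6 now bears the methyl group, the hydrogen and a double bond to N2, N2 bears C3 and a formal positive charge, and O5 bears a formal negative charge. Barriers from the minimum at the reactant end of the path, in electronic energy, in the gas phase, on geometries optimised at B3LYP-D3(BJ)/def2-SVP. 45.8 kcal/mol at B3LYP-D3(BJ)/def2-SVP, 50.4 kcal/mol at ωB97M-V/def2-TZVP: this step's barrier moves by +4.6 kcal/mol between the two. The class's own record, 33 steps computed alike: a median move of +4.0 kcal/mol, eight of ten from +2.6 kcal/mol to +5.7 kcal/mol: this step lies inside that span. To estimate the barrier at ωB97M-V/def2-TZVP of a next step computed alike, take its barrier at B3LYP-D3(BJ)/def2-SVP, add the median of the class and keep 1.7 kcal/mol as allowance; eight of ten or more of the counted steps lay inside. Left as it stands, this step's 45.8 kcal/mol at B3LYP-D3(BJ)/def2-SVP lies 4.6 kcal/mol from its barrier at ωB97M-V/def2-TZVP; with the median added the sum reads 49.8 kcal/mol and misses by 0.6 kcal/mol: within the allowance. This step is itself among the 33 steps counted.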